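Which bonds have to be made and which broken in `COC(=O)[C:9]([C:3](C1CCC1)=[CH2:7])=[N+:2]=[N-:4]>>COC(=O)[C:9]1=[C:3](C2CCC2)[CH2:7][N:4]=[N:2]1`? As drawn, from left to right, this step is a 1,5-electrocyclisation of a vinyldiazo compound to a 3H-pyrazole. Look at the left-hand molecule and you find a methyl ester. Its C9 carries the ester group and the diazo group, with N2 as the inner nitrogen, bonded to C9 and formally positive, and N4 as the terminal nitrogen, formally negative. C9 is also bonded to C3, and C3 carries a cyclobutyl group and the double bond to C7, a methylene end with two hydrogens. What has to be made? One new bond, C7-N4, joining the two ends of that chain. What has to be broken? As drawn, no bond is lost outright: C7-C3 and C9-N2 each drop to a single bond, and C3-C9 rises to a double bond. What you get is a new five-membered ring of C9, C3, C7, N4 and N2, with C7 now a ring methylene bonded to N4. Both barriers count from the reactant at its lowest located minimum, at B3LYP-D3(BJ)/def2-SVP in the gas phase, with geometries and harmonic frequencies of that level; in this class one molecule passes through the saddle point. The energy that vibrations keep at absolute zero, the zero-point energy, differs between starting point and saddle point: that difference is added to the electronic barrier. In electronic energy the barrier is 26.4 kcal/mol, with zero-point energy 25.3 kcal/mol: this step's correction comes to -1.1 kcal/mol. 74 of this class's steps give a median correction of -1.0 kcal/mol; their middle four fifths span -1.2 kcal/mol to -0.8 kcal/mol; the step told here lies inside that range. For a further step of the class: its electronic barrier less 1.0 kcal/mol, margin 0.2 kcal/mol: enough in at least four of five counted steps. Tried on this step: 26.4 kcal/mol with 1.0 kcal/mol taken off comes to 25.4 kcal/mol; the calculation gives 25.3 kcal/mol: 0.1 kcal/mol off, inside the margin.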